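When these two molecules meet along the endo path or along the exo path, how far apart do the two barriers lie?

Before any energy can be asked for, the molecules themselves have to be looked at. One is `C[c:1]1o[c:6](C)[cH:9][cH:7]1`, a ring of five atoms with oxygen between C1 and C6, a methyl group on each of those two carbons, and hydrogens on C7 and C9. The other is `C[C:2](C1CC1)=[S:3]`, in which C2 carries a methyl group and a cyclopropyl group and is joined to sulfur, S3, by a double bond. What has to be known next is which atoms meet, and the drawing settles that: `C[c:1]1o[c:6](C)[cH:9][cH:7]1.C[C:2](C1CC1)=[S:3]>>C[C@@:1]12O[C@@:6](C)([CH:9]=[CH:7]1)[S:3][C@@:2]2(C)C1CC1`.

Reading it atom by atom, C1 meets C2 and C6 meets S3. Two new bonds form, C1-C2 and C6-S3. In the old ring, C7-C9 rises to a double bond, while C1-C7 drops to a single bond and C9-C6 drops to a single bond. C2-S3 drops to a single bond as well. The oxygen stays bonded to C1 and C6.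

So far the two paths look alike: both make the same two bonds. What is left of the fork is a name, endo or exo, and that name goes by the cyclopropyl group on C2. The endo path ends at `C[C@]12C=C[C@](C)(O1)S[C@@]2(C)C1CC1`, the exo path at `C[C@]12C=C[C@](C)(O1)[C@](C)(C1CC1)S2`, and these two products have the same atoms joined to the same neighbours, arranged differently in space.

A sceptic has three things to ask here. Do the two transition states differ in how far the bonds have come? Do their barriers differ? Do the products differ in energy?

Start with the geometry. On both paths the reacting atoms form a ring of six atoms at the transition state: C1, C2, S3, C6, C9 and C7. One term needs fixing at this point: by bond order is meant the Wiberg bond order in the IAO basis, at B3LYP-D3(BJ)/def2-SVP. Set side by side in the optimised structures, the two paths are about the same in the C1-C2 distance, the C6-S3 distance, the mean share of their change in bond order that the two forming bonds have made and the synchronicity, all at the transition state. Where on the path do these saddle points stand? In the calculation, the transition state is central in both paths.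

The next thing to know is the height of the climb, and a height needs a convention: unless the sentence names something else, read every energy as electronic energy at ωB97M-V/def2-TZVP on geometries from B3LYP-D3(BJ)/def2-SVP in the gas phase and every barrier as measured from the separated molecules. Now the climb itself: the barrier in electronic energy above the separated molecules at ωB97M-V/def2-TZVP//B3LYP-D3(BJ)/def2-SVP in the gas phase on the endo path, 14.2 kcal/mol, and that on the exo path, 13.8 kcal/mol, are about the same. Is there a gap worth naming? Put as a single figure, the barrier in electronic energy above the separated molecules at ωB97M-V/def2-TZVP//B3LYP-D3(BJ)/def2-SVP in the gas phase of the exo path and that of the endo path lie 0.4 kcal/mol apart, which counts as about the same. On the fork as a whole, the exo path and the endo path lie too close to name a winner.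

Do the products tell the two paths apart? The reaction energy in electronic energy between the separate, relaxed molecules of the two sides at ωB97M-V/def2-TZVP//B3LYP-D3(BJ)/def2-SVP in the gas phase on the endo path, -9.3 kcal/mol, and that on the exo path, -9.0 kcal/mol, are about the same.

One question remains: what do the two barriers look like at the level that supplied the geometries? The barrier in electronic energy above the separated molecules at B3LYP-D3(BJ)/def2-SVP in the gas phase on the endo path, 11.0 kcal/mol, and that on the exo path, 10.7 kcal/mol, are about the same.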